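Look at `C=[C:8]([C-:9]=[NH2+:2])/[C:3](O)=C\C` and ask what a forecaster would think on seeing it. The forecaster thought of an amino-substituted carbene drawn with a negative formal charge on C9 and a positive one on N2. The product to reach is `C=[C:8]=[C:9](/[C:3](O)=C\C)[NH2:2]`. The bonds that change are plain from the drawings. C3, the carbon that bears the hydroxy group, sits on C8 at the start and on C9 at the end. C3-C8 breaks and C3-C9 forms. C3, C8 and C9 are the three reacting atoms, and they make a ring of three at the saddle point.

How would the migration run? The forecaster pictured C3 sliding across from C8 to C9 through a bridged arrangement of three centres. It reasoned that the lone pair on C9 would go into a new pi bond to C8, and that the nitrogen would take its own pair back. The forecaster held that the pi system of the migrating group and its hydroxy substituent could support the bridging position.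

How high should the barrier be? The forecaster argued that shifts to a carbene-like centre would usually be easy. It reasoned that the amino group and the conjugation with the enol should stabilise the starting species, and that breaking this up would cost energy. The forecaster assumed that the driving force would come mainly from cancelling the formal charges. It expected a barrier above that of an unstabilised carbene.

And the geometry? The forecaster pictured the migrating carbon roughly equidistant from C8 and C9. It expected the breaking bond to be the shorter of the two, since it thought the step would release energy. The forecaster concluded that the transition state would be central.

Now the calculation, geometry first. At the start you have C3-C8 measuring 1.49 Å at the reactant end of the path. The saddle point shows lengths of 1.63 Å for C3-C9 and 1.71 Å for C3-C8 at the transition state, and it carries a single imaginary frequency of 474i cm-1. The guess that the breaking bond would be the shorter of the two does not hold. At the other side you find C3-C9 measuring 1.49 Å at the product end of the path.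

How far have the bonds changed there? A word on definitions: charges are IAO charges and bond orders are Wiberg bond orders in the IAO basis, at B3LYP-D3(BJ)/def2-SVP. The calculation gives a C3-C9 bond order of 0.68 at the transition state and a C3-C8 bond order of 0.58. In terms of progress, C3-C9 stands at 67% of its change in bond order, while C3-C8 stands at 44% of its change in bond order. For the pair, on average the two forming and breaking bonds stand at 56% of their change in bond order. The other two bonds of the list speak through their bond orders: the calculation gives a C9-C8 bond order of 1.43 and a C9-N2 bond order of 1.23. As for the course of the reaction, the path has a single stage.

What does the climb cost? You need a convention here: energies are given in electronic energy at M06-2X/def2-TZVP//B3LYP-D3(BJ)/def2-SVP in the gas phase, unless something else is named, and a barrier is counted from the minimum at the reactant end of the path. The calculation gives a barrier of 32.8 kcal/mol in electronic energy above the minimum at the reactant end of the path at M06-2X/def2-TZVP//B3LYP-D3(BJ)/def2-SVP in the gas phase. Across the step it gives a reaction energy of -13.8 kcal/mol in electronic energy between the minima at the two ends of the path at M06-2X/def2-TZVP//B3LYP-D3(BJ)/def2-SVP in the gas phase. You may ask how the barrier looks with the other functionals: on this one geometry the barrier in electronic energy above the minimum at the reactant end of the path in the gas phase comes to 34.4 kcal/mol at B3LYP-D3(BJ)/def2-SVP, 36.4 kcal/mol at ωB97M-V/def2-TZVP and 32.8 kcal/mol at M06-2X/def2-TZVP.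

Now go through the guesses one at a time. On the place of the saddle point along the migration: the blind forecast that the transition state would be central holds: the transition state is central. On the breaking bond: the blind forecast of 1.80 Å for C3-C8 at the transition state came out 0.09 Å too long, which counts as a hit. On the forming bond: the forecast of 2.00 Å for C3-C9 came out 0.37 Å too long. On the energy: the blind forecast of 22.0 kcal/mol for the barrier in electronic energy above the minimum at the reactant end of the path at M06-2X/def2-TZVP//B3LYP-D3(BJ)/def2-SVP in the gas phase came out 10.8 kcal/mol too low.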